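How high is the barrier when this diazo compound meets this nitrile, and what margin do I keep for a further reaction of the same class?

Start with the drawing, `[CH2:1]=[N+:3]=[N-:7].COC(=O)[C:4]#[N:2]>>COC(=O)[C:4]1=[N:2][N:7]=[N:3][CH2:1]1`, and with what sits at its reacting atoms.

As drawn, from left to right, this step is a 1,3-dipolar cycloaddition of a diazo compound to a nitrile.

One molecule, `[CH2:1]=[N+:3]=[N-:7]`, is a chain of three heavy atoms: C1, N3 and N7. C1 is a methylene end, carrying two hydrogens and no other group. N3, in the middle, carries the formal positive charge. N7, at the other end, carries the formal negative charge and no further atom. C1-N3 is drawn as a double bond, and N3-N7 is drawn as a double bond too.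

The other molecule, `COC(=O)[C:4]#[N:2]`, has its two reacting atoms in the cyano group, where C4 and N2 are joined by a triple bond. N2 ends the chain and carries no further atom. C4 carries the ester group, which places the carbonyl carbon of that group directly next to a reacting atom, with the methoxy oxygen one atom beyond it. Neither C4 nor N2 bears a hydrogen or a formal charge.

Now set the two molecules side by side. Each offers two ends: C1 and N7 on one side, C4 and N2 on the other. The labels pair C1 with C4 and N7 with N2. C1-C4 forms as a new carbon-carbon bond, and N7-N2 forms as a new nitrogen-nitrogen bond. Two bonds form, and none breaks as drawn. In the same step C1-N3 drops to a single bond and C4-N2 drops to a double bond. N3-N7 is drawn double on both sides of the arrow. At the saddle point the reacting atoms form a ring of five atoms.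

The product, `COC(=O)[C:4]1=[N:2][N:7]=[N:3][CH2:1]1`, is a neutral five-membered ring of two carbons and three nitrogens, with the ester group on C4 and two hydrogens on C1.

B3LYP-D3(BJ)/def2-SVP for energies, geometries and harmonic frequencies alike, ideal gases at 298.15 K and 1 atm each; in this class two molecules meet at the saddle point, and barriers count from the separated molecules. From electronic to Gibbs free energy a barrier adds three changes: zero-point energy, thermal enthalpy, and entropy times minus the temperature. A correction of +12.7 kcal/mol leads from 11.3 kcal/mol in electronic energy to 24.0 kcal/mol in free energy. Two molecules become one unit at the saddle point, so free motion turns into vibration: the entropy term alone comes to +11.8 kcal/mol. Four in five of 47 counted reactions of the class show a correction from +12.7 kcal/mol to +14.6 kcal/mol, median +13.9 kcal/mol; here it lies at the lower end of that range. Among these reactions a correction of +13.9 kcal/mol brought the electronic barrier to the one in free energy, within a margin of 1.2 kcal/mol, in at least four cases in five. This reaction's own sum, 25.2 kcal/mol, misses the computed 24.0 kcal/mol by 1.2 kcal/mol: inside the margin.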